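Note to self, start from the drawing: `Fc1cccc([C:3]#[N+:1][O-:2])c1.C[C:6]#[C:4]CO>>C[c:6]1[c:3](-c2cccc(F)c2)[n:1][o:2][c:4]1CO`. C3 carries an aryl ring with a fluorine in the meta position, and C3 is bonded to N1, which is bonded to O2. O2 bears the formal negative charge and N1 the formal positive one. On the other molecule, C6 carries a methyl group and C4 a hydroxymethyl group, with a triple bond between them.

As drawn, from left to right, this step is a 1,3-dipolar cycloaddition of a nitrile oxide to an alkyne.

Two bonds must form, C3-C6 and O2-C4. The drawn product has a five-membered ring that holds both new bonds, and at the transition state the reacting atoms form a ring of five atoms.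

The forecaster reasoned that the linear alkyne must bend its substituents out of the way and that the dipole must bend at nitrogen. It reasoned that conjugation of the aryl group with the dipole should raise the barrier a little. It judged the meta fluorine to do little in either direction. It expected an internal alkyne to sit somewhat above a terminal one.

For the energy of the whole step, the forecaster reasoned that two strong new bonds replace two pi bonds and that the product gains an aromatic ring. It expected the adjacent methyl and hydroxymethyl groups and the weak nitrogen-oxygen bond kept in the ring to temper the gain somewhat.

Now the climb. For everything below, unless something else is named, barriers are counted from the separated molecules and given in electronic energy, in the gas phase, at ωB97M-V/def2-TZVP//B3LYP-D3(BJ)/def2-SVP. The calculation places the saddle point at a barrier of 13.7 kcal/mol at ωB97M-V/def2-TZVP//B3LYP-D3(BJ)/def2-SVP in the gas phase, in electronic energy, above the separated molecules.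

The blind forecast of 17.0 kcal/mol for the barrier in electronic energy above the separated molecules at ωB97M-V/def2-TZVP//B3LYP-D3(BJ)/def2-SVP in the gas phase came out 3.3 kcal/mol too high.

Next, the same structures under other functionals. Level after level on the same structures (the saddle point and the minima on both sides, from B3LYP-D3(BJ)/def2-SVP), the barrier in electronic energy above the separated molecules in the gas phase reads 9.0 kcal/mol at B3LYP-D3(BJ)/def2-SVP, 15.1 kcal/mol at B3LYP/6-31G(d), 12.6 kcal/mol at PBE0-D3(BJ)/def2-TZVP and 13.7 kcal/mol at ωB97M-V/def2-TZVP.

Two shifts to keep in these notes. Going from B3LYP-D3(BJ)/def2-SVP to B3LYP/6-31G(d)//B3LYP-D3(BJ)/def2-SVP, in electronic energy in the gas phase, raises the barrier, counted from the separated molecules, by 6.1 kcal/mol. Likewise, going from B3LYP-D3(BJ)/def2-SVP to PBE0-D3(BJ)/def2-TZVP//B3LYP-D3(BJ)/def2-SVP, in electronic energy in the gas phase, raises the barrier, counted from the separated molecules, by 3.6 kcal/mol.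

Then on to where the step leads. The path ends with a -74.6 kcal/mol reaction energy at ωB97M-V/def2-TZVP//B3LYP-D3(BJ)/def2-SVP in the gas phase, in electronic energy, between the minima at the two ends of the path. The geometry's own functional gives a -67.1 kcal/mol reaction energy at B3LYP-D3(BJ)/def2-SVP in the gas phase, in electronic energy, between the minima at the two ends of the path. The two sides also have a -82.9 kcal/mol reaction energy at ωB97M-V/def2-TZVP//B3LYP-D3(BJ)/def2-SVP in the gas phase, in electronic energy, between the separate, relaxed molecules of the two sides.

The blind forecast of -70.0 kcal/mol for the reaction energy in electronic energy between the separate, relaxed molecules of the two sides at ωB97M-V/def2-TZVP//B3LYP-D3(BJ)/def2-SVP in the gas phase came out 12.9 kcal/mol too high.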